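In `N#CC[CH:8]=[CH2:4].Fc1c(F)c(F)c([C:1](=[O:10])[O:2][OH:5])c(F)c1F>>N#CC[C@@H:8]1[CH2:4][O:5]1.Fc1c(F)c(F)c([C:1]([OH:10])=[O:2])c(F)c1F`, the alkene carbon C8 carries a methylene group that bears the cyano group, while C4 is a bare methylene end. In the second molecule, O5 carries H5 and is bonded to O2, O2 is bonded to the carbonyl carbon C1, and C1 sits on a benzene ring with five fluorine atoms. Read from the drawing, C4-O5, C8-O5 and H5-O10 form, while O5-H5 and O5-O2 break. C4-C8 drops to a single bond, C1-O10 drops to a single bond and O2-C1 rises to a double bond. The step drawn here, read from left to right, is an epoxidation of an alkene by a peracid (the Prilezhaev reaction).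

The forecaster reasoned that the cyano group would draw electron density through the methylene and make the double bond less nucleophilic. The forecaster reasoned that the fluorinated ring would make the peroxide oxygen more electrophilic and lower the barrier. The forecaster expected the two effects to partly cancel and the barrier to land below that of a simple peracid on an unactivated terminal alkene. The forecaster reasoned that trading a weak oxygen-oxygen bond and the pi component of the double bond for two strong carbon-oxygen sigma bonds would leave the step strongly downhill.

For the energies, what follows is electronic energy at ωB97M-V/def2-TZVP on geometries from B3LYP-D3(BJ)/def2-SVP in the gas phase, with each barrier counted from the separated molecules, wherever nothing else is named. The calculation finds a barrier that comes to 24.3 kcal/mol in electronic energy above the separated molecules at ωB97M-V/def2-TZVP//B3LYP-D3(BJ)/def2-SVP in the gas phase. On the height of this climb, the blind forecast of 16.0 kcal/mol for the barrier in electronic energy above the separated molecules at ωB97M-V/def2-TZVP//B3LYP-D3(BJ)/def2-SVP in the gas phase was 8.3 kcal/mol too low.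

Zero-point energy is the vibrational energy that a molecule retains in its lowest vibrational state. Counted with it, the step has a barrier that comes to 24.3 kcal/mol in electronic energy with zero-point energy above the separated molecules at ωB97M-V/def2-TZVP//B3LYP-D3(BJ)/def2-SVP in the gas phase. Going from electronic energy to electronic energy with zero-point energy at B3LYP-D3(BJ)/def2-SVP in the gas phase moves the barrier, counted from the separated molecules, by 0.0 kcal/mol: the two values count as about the same. Enthalpy comes next, with a barrier that comes to 24.3 kcal/mol in enthalpy above the separated molecules at ωB97M-V/def2-TZVP//B3LYP-D3(BJ)/def2-SVP in the gas phase. Going from electronic energy to enthalpy at B3LYP-D3(BJ)/def2-SVP in the gas phase moves the barrier, counted from the separated molecules, by 0.0 kcal/mol: the two values count as about the same.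

The harmonic free energy brings a barrier that comes to 35.2 kcal/mol in free energy (harmonic, 1 atm) above the separated molecules at ωB97M-V/def2-TZVP//B3LYP-D3(BJ)/def2-SVP in the gas phase. Going from electronic energy to free energy (harmonic, 1 atm) at B3LYP-D3(BJ)/def2-SVP in the gas phase raises the barrier, counted from the separated molecules, by 10.9 kcal/mol. Treating the low modes after Grimme yields a barrier that comes to 37.2 kcal/mol in free energy (low modes after Grimme, 1 atm) above the separated molecules at ωB97M-V/def2-TZVP//B3LYP-D3(BJ)/def2-SVP in the gas phase. Going from electronic energy to free energy (low modes after Grimme, 1 atm) at B3LYP-D3(BJ)/def2-SVP in the gas phase raises the barrier, counted from the separated molecules, by 12.9 kcal/mol. The standard state is the remaining change, and the harmonic treatment then shows a barrier that comes to 33.3 kcal/mol in free energy (harmonic, 1 M) above the separated molecules at ωB97M-V/def2-TZVP//B3LYP-D3(BJ)/def2-SVP in the gas phase. Going from electronic energy to free energy (harmonic, 1 M) at B3LYP-D3(BJ)/def2-SVP in the gas phase raises the barrier, counted from the separated molecules, by 9.0 kcal/mol. The treatment of low modes after Grimme on that standard state shows a barrier that comes to 35.3 kcal/mol in free energy (low modes after Grimme, 1 M) above the separated molecules at ωB97M-V/def2-TZVP//B3LYP-D3(BJ)/def2-SVP in the gas phase. Going from electronic energy to free energy (low modes after Grimme, 1 M) at B3LYP-D3(BJ)/def2-SVP in the gas phase raises the barrier, counted from the separated molecules, by 11.0 kcal/mol.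

What remains is where the step leads. The path closes with a -56.4 kcal/mol reaction energy in electronic energy between the minima at the two ends of the path at ωB97M-V/def2-TZVP//B3LYP-D3(BJ)/def2-SVP in the gas phase. The same path shows a -56.4 kcal/mol reaction energy in electronic energy between the minima at the two ends of the path at B3LYP-D3(BJ)/def2-SVP in the gas phase. The separate molecules give a -50.5 kcal/mol reaction energy in electronic energy between the separate, relaxed molecules of the two sides at ωB97M-V/def2-TZVP//B3LYP-D3(BJ)/def2-SVP in the gas phase. The blind forecast of -55.0 kcal/mol for the reaction energy in electronic energy between the separate, relaxed molecules of the two sides at ωB97M-V/def2-TZVP//B3LYP-D3(BJ)/def2-SVP in the gas phase was 4.5 kcal/mol too low.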